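What would somebody make of `C=[C:4](C[C:1](C)=[O:3])[C:9](N)=O>>C=[C:4]1C[C@@:1]1(C)[O:3][C:9](N)=O` with nothing but the drawing to go on? The forecaster thought of a carbamoyl group walking from carbon to oxygen while a three-membered ring closes. The drawing itself says this much: in `C=[C:4](C[C:1](C)=[O:3])[C:9](N)=O` the amide carbon C9 is bonded to the alkene carbon C4, and a methylene group links C4 to the ketone carbon C1. In `C=[C:4]1C[C@@:1]1(C)[O:3][C:9](N)=O` the C1-C4 bond is new, C9-O3 is new as well, and C9-C4 is lost. C1-O3 drops to a single bond.

How high did the climb look from there? The forecaster reasoned that the product would lie above the reactant, because a small ring with an exocyclic alkene replaces an open chain and the alkene gives up its conjugation with the amide carbonyl. It reasoned that the migrating carbon should be a poor migrating group, and that a neutral molecule would offer no ion to push the shift. The forecaster concluded that the barrier should be very high.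

And the geometry at the top? The forecaster pictured the old bond from C9 to C4 as largely broken yet still interacting. It expected the new bond from C9 to O3 to be partly made and the tighter of the two contacts, since the forecaster thought the product's carbon-oxygen bond would be short. The forecaster argued that an uphill step should put its transition state late.

What has to be known before anything else is the shape of the saddle point. The reacting atoms C1, O3, C9 and C4 form a ring of four atoms there, and the optimised structure has a single imaginary frequency of 875i cm-1. How stretched is the bond that breaks? It starts as C9-C4 measuring 1.51 Å at the reactant end of the path, and the saddle point shows C9-C4 measuring 1.83 Å at the transition state. On that distance, the forecast of 2.05 Å for C9-C4 came out 0.22 Å too long. How close has the oxygen come? The same geometry has C9-O3 measuring 1.63 Å, against C9-O3 measuring 1.36 Å at the product end of the path. The blind forecast of 1.95 Å for C9-O3 at the transition state came out 0.32 Å too long.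

Lengths alone do not say where on the way each bond stands, and a definition is needed here: by bond order is meant the Wiberg bond order in the IAO basis, by charge the IAO charge, at B3LYP-D3(BJ)/def2-SVP. With that settled, C9-C4 has made 48% of its change in bond order at the transition state, and C9-O3 has made 57% of its change in bond order. For the ring-closing bond, C1-C4 has made 57% of its change in bond order. As a mean, on average the three forming and breaking bonds stand at 54% of their change in bond order. Do the changes come in separate phases? In the calculation along the path the bonds change in one stage. Concerning the place of the saddle point, the blind forecast that the transition state would be late does not hold: the transition state is central.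

What remains is the energy, and a convention must be fixed for it: barriers are counted from the minimum at the reactant end of the path; unless something else is named they are given in electronic energy, in the gas phase, at ωB97M-V/def2-TZVP//B3LYP-D3(BJ)/def2-SVP. The two ends of the path are separated by a reaction energy in electronic energy between the minima at the two ends of the path at ωB97M-V/def2-TZVP//B3LYP-D3(BJ)/def2-SVP in the gas phase that comes to 30.1 kcal/mol. The climb to the four-membered saddle point comes out as a barrier in electronic energy above the minimum at the reactant end of the path at ωB97M-V/def2-TZVP//B3LYP-D3(BJ)/def2-SVP in the gas phase that comes to 92.7 kcal/mol. For this height, the blind forecast of 58.0 kcal/mol for the barrier in electronic energy above the minimum at the reactant end of the path at ωB97M-V/def2-TZVP//B3LYP-D3(BJ)/def2-SVP in the gas phase came out 34.7 kcal/mol too low.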